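The question is how the barrier of a direct hydrogen transfer from butanol to a ketone depends on the group that the ketone carries beside its carbonyl carbon. The fluoro member is drawn as `CCC[CH2:3][OH:8].C[C:5](CF)=[O:1]>>CCC[CH:3]=[O:8].C[C@@H:5](CF)[OH:1]`. The alcohol `CCC[CH2:3][OH:8]` is common to both members: C3 bears H3, and O8 bears H8. In the ketone `C[C:5](=[O:1])CF`, C5 is double-bonded to O1 and carries a methyl group and a carbon bearing fluorine. The fluorine therefore sits on an atom directly bonded to C5. In the cyanomethyl member the ketone is `C[C:5](=[O:1])CCC#N`, with the same C5, O1 and methyl group, and here a chain of two methylene carbons joins C5 to the cyano group. The changed group thus stands further off from the reacting atoms. As drawn, H3 passes from C3 to C5 and H8 passes from O8 to O1 in the same step: H3-C5 and H8-O1 form, H3-C3 and O8-H8 break, C3-O8 rises to a double bond and C5-O1 drops to a single bond.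

The forecaster reasoned that the barrier should depend on how electrophilic C5 is. The forecaster expected the strong inductive pull of fluorine to make C5 more electron poor and give the hydride an easier target. A cyano group behind two methylene carbons should have an attenuated inductive effect, and that C5 should behave much like the carbonyl carbon of an ordinary dialkyl ketone. The forecaster concluded that the fluoro member would have the lower barrier, and it guessed a size for the gap as well.

What follows is electronic energy at ωB97M-V/def2-TZVP on geometries from B3LYP-D3(BJ)/def2-SVP in the gas phase, with each barrier counted from the separated molecules, wherever nothing else is named. As to the order of the two members, the blind forecast that the fluoro member would have the lower barrier holds: the barrier in electronic energy above the separated molecules at ωB97M-V/def2-TZVP//B3LYP-D3(BJ)/def2-SVP in the gas phase for the cyanomethyl member, 29.2 kcal/mol, is higher than that for the fluoro member, 28.0 kcal/mol. The blind forecast of 3.0 kcal/mol for the gap by which the fluoro member would lie below the other, both barriers taken in electronic energy above the separated molecules at ωB97M-V/def2-TZVP//B3LYP-D3(BJ)/def2-SVP in the gas phase, came out 1.8 kcal/mol too large, which counts as a hit. In the calculation, the barrier in electronic energy above the separated molecules at ωB97M-V/def2-TZVP//B3LYP-D3(BJ)/def2-SVP in the gas phase of the cyanomethyl member lies 1.2 kcal/mol above that of the fluoro member.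

What do the two transition states look like? By bond order is meant the Wiberg bond order in the IAO basis, by charge the IAO charge, at B3LYP-D3(BJ)/def2-SVP. The change stands beside C5, and the question turns to H3-C5 and then to the other three bonds to hydrogen. The fluoro member's saddle point shows 1.34 Å for H3-C5 and 1.20 Å for H8-O1 and 1.34 Å for H3-C3 and 1.19 Å for O8-H8 at the transition state of the fluoro member. The cyanomethyl member's saddle point shows 1.35 Å for H3-C5 and 1.22 Å for H8-O1 and 1.38 Å for H3-C3 and 1.16 Å for O8-H8 at the transition state of the cyanomethyl member. The two members are about the same in the H3-C5 distance, the H8-O1 distance, the O8-H8 distance, the charge on H3, the charge on C3, the charge on O8, the charge on H8, the charge on C5 and the charge on O1, all at the transition state. That leaves H3-C3, at the alcohol carbon: H3-C3 at the transition state of the fluoro member, 1.34 Å, is shorter than that bond at the transition state of the cyanomethyl member, 1.38 Å.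

Next comes the evenness of the bond changes. At the transition state of the fluoro member, H3-C5, H8-O1, H3-C3 and O8-H8 are about equally far along. For the two moving hydrogens of the other member, at the transition state of the cyanomethyl member, H3-C3 and H3-C5 are about equally far along, and H8-O1 and O8-H8 are about equally far along at the transition state of the cyanomethyl member. As for the place of the saddle point on the path, the transition state is central in both members.

Both members end with `CCCC=O` beside an alcohol, `C[C@H](O)CF` or `C[C@@H](O)CCC#N`, and the reaction energy in electronic energy between the separate, relaxed molecules of the two sides at ωB97M-V/def2-TZVP//B3LYP-D3(BJ)/def2-SVP in the gas phase for the fluoro member, -0.8 kcal/mol, is lower than that for the cyanomethyl member, 1.6 kcal/mol. The calculation also gives a second pair of barriers: the barrier in electronic energy above the separated molecules at B3LYP-D3(BJ)/def2-SVP in the gas phase for the fluoro member, 19.5 kcal/mol, and that for the cyanomethyl member, 20.4 kcal/mol, are about the same.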